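The step as drawn is `[O:6]=[CH:9][O:8][CH2:1][C:3]#[CH:7]>>[O:6]([C:3]1=[CH:7][CH2:1]1)[CH:9]=[O:8]`. On the left, C1 is a methylene carbon that bears O8 of the ester group and stands next to the alkyne carbon C3. C7 is the terminal alkyne carbon, with its one hydrogen, and C9 carries one hydrogen between O6 and O8.

Which bonds must change? O8-C1 breaks, O6-C3 forms and C1-C7 forms, and C1, C3 and C7 close a three-membered ring. C9-O8 rises to a double bond and O6-C9 drops to a single bond. C3-C7 is drawn triple on the left and double on the right. The ester group now hangs on C3 through O6, with O8 as its carbonyl oxygen.

What shape do the reacting atoms take between the two ends? At the saddle point they form a ring of six atoms.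

Where do the structures come from? The saddle point and the minima on both sides were optimised at B3LYP-D3(BJ)/def2-SVP, and each other level here is a single point on those structures.

How high is the barrier at the level of the optimisation? Energies are given in electronic energy at B3LYP-D3(BJ)/def2-SVP in the gas phase, unless something else is named, and a barrier is counted from the minimum at the reactant end of the path. The calculation finds a barrier in electronic energy above the minimum at the reactant end of the path at B3LYP-D3(BJ)/def2-SVP in the gas phase that comes to 65.6 kcal/mol. The step carries a reaction energy of 17.4 kcal/mol in electronic energy between the minima at the two ends of the path at B3LYP-D3(BJ)/def2-SVP in the gas phase.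

What does B3LYP/def2-SVP give? Its single point yields a barrier in electronic energy above the minimum at the reactant end of the path at B3LYP/def2-SVP//B3LYP-D3(BJ)/def2-SVP in the gas phase that comes to 66.4 kcal/mol. Beside that barrier stands a reaction energy of 17.4 kcal/mol in electronic energy between the minima at the two ends of the path at B3LYP/def2-SVP//B3LYP-D3(BJ)/def2-SVP in the gas phase. At B3LYP-D3(BJ)/def2-SVP, in electronic energy, the D3(BJ) dispersion term moves the barrier, counted from the minimum at the reactant end of the path, by 0.8 kcal/mol, which counts as about the same.

What does M06-2X/def2-TZVP give? Its single point yields a barrier in electronic energy above the minimum at the reactant end of the path at M06-2X/def2-TZVP//B3LYP-D3(BJ)/def2-SVP in the gas phase that comes to 75.0 kcal/mol. Beside that barrier stands a reaction energy of 18.1 kcal/mol in electronic energy between the minima at the two ends of the path at M06-2X/def2-TZVP//B3LYP-D3(BJ)/def2-SVP in the gas phase. In electronic energy in the gas phase, the change from B3LYP-D3(BJ)/def2-SVP to M06-2X/def2-TZVP//B3LYP-D3(BJ)/def2-SVP raises the barrier, counted from the minimum at the reactant end of the path, by 9.4 kcal/mol.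

And ωB97M-V/def2-TZVP? Here the step has a barrier in electronic energy above the minimum at the reactant end of the path at ωB97M-V/def2-TZVP//B3LYP-D3(BJ)/def2-SVP in the gas phase that comes to 71.7 kcal/mol. With it comes a reaction energy of 20.0 kcal/mol in electronic energy between the minima at the two ends of the path at ωB97M-V/def2-TZVP//B3LYP-D3(BJ)/def2-SVP in the gas phase. In electronic energy in the gas phase, the change from B3LYP-D3(BJ)/def2-SVP to ωB97M-V/def2-TZVP//B3LYP-D3(BJ)/def2-SVP raises the barrier, counted from the minimum at the reactant end of the path, by 6.1 kcal/mol.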